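Both molecules are four-membered rings, drawn as `O=[C:6]1[CH:8]=[C:4](Cl)[C@@H:1]1Oc1ccccc1` and `O=[C:6]1[CH:8]=[C:4](Cl)[C@@H:1]1c1ccco1`. C6 bears the carbonyl oxygen, C4 bears a chlorine, and C8 between them bears a hydrogen. C1 bears the group that varies: a phenoxy group, bonded through its oxygen, in one member, and a 2-furyl group, bonded through a ring carbon, in the other.

Which bonds change? C6-C1 breaks and the ring opens. C4-C1 rises to a double bond, C6-C8 rises to a double bond and C8-C4 drops to a single bond. The ketenes `O=[C:6]=[CH:8]/[C:4](Cl)=[CH:1]/Oc1ccccc1` and `O=[C:6]=[CH:8]/[C:4](Cl)=[CH:1]/c1ccco1` are the result. The one change in the structure sits on C1, an atom that loses a bond.

What should that group do to the barrier? To the forecaster, the comparison would reduce to how the group on C1 stabilizes the transition state. It reasoned that the antibonding orbital of the stretching bond would become a good acceptor. It expected a lone pair on the atom attached to C1 to stabilize the partly broken bond. The forecaster judged that the phenoxy oxygen would remain a strong donor despite some pull from its aryl ring. It thought that the 2-furyl group would help only through conjugation, and that this help would be weaker. The forecaster expected the phenoxy member to have the lower barrier and guessed the size of the gap.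

In the calculation, barriers are counted from the minimum at the reactant end of the path; unless something else is named they are given in electronic energy, in the gas phase, at ωB97M-V/def2-TZVP//B3LYP-D3(BJ)/def2-SVP. The blind forecast that the phenoxy member would have the lower barrier does not hold: the barrier in electronic energy above the minimum at the reactant end of the path at ωB97M-V/def2-TZVP//B3LYP-D3(BJ)/def2-SVP in the gas phase for the phenoxy member, 23.2 kcal/mol, is higher than that for the 2-furyl member, 22.1 kcal/mol. On the size of the gap, the blind forecast of 3.0 kcal/mol for the gap by which the phenoxy member would lie below the other, both barriers taken in electronic energy above the minimum at the reactant end of the path at ωB97M-V/def2-TZVP//B3LYP-D3(BJ)/def2-SVP in the gas phase, came out 4.1 kcal/mol too large. As computed, the barrier in electronic energy above the minimum at the reactant end of the path at ωB97M-V/def2-TZVP//B3LYP-D3(BJ)/def2-SVP in the gas phase of the 2-furyl member lies 1.1 kcal/mol below that of the phenoxy member.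

What do the two transition states look like? For this question, the charges are IAO charges and the bond orders are of Wiberg's kind, in the IAO basis, at B3LYP-D3(BJ)/def2-SVP. The bond to ask about is C6-C1, which joins the carbon bearing the group to the carbonyl carbon. In the optimised structures, C6-C1 at the transition state of the phenoxy member, 2.10 Å, and that bond at the transition state of the 2-furyl member, 2.11 Å, are about the same. As for the place on the path, the transition state is central in both members.

What charge sits at each end of C6-C1? On the side of the group, the charge on C1 at the transition state of the phenoxy member, -0.03 e, is more positive than that at the transition state of the 2-furyl member, -0.24 e. On the carbonyl side, the charge on C6 at the transition state of the phenoxy member, 0.37 e, is more negative than that at the transition state of the 2-furyl member, 0.40 e.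

Where does the step end? For the opened ketenes, the reaction energy in electronic energy between the minima at the two ends of the path at ωB97M-V/def2-TZVP//B3LYP-D3(BJ)/def2-SVP in the gas phase for the phenoxy member, 0.4 kcal/mol, is higher than that for the 2-furyl member, -3.2 kcal/mol.

How far do the barriers hang on the method? The geometry's own level can be read for each member in turn. The phenoxy member has a barrier of 19.1 kcal/mol in electronic energy above the minimum at the reactant end of the path at B3LYP-D3(BJ)/def2-SVP in the gas phase for the phenoxy member. The 2-furyl member has a barrier of 16.6 kcal/mol in electronic energy above the minimum at the reactant end of the path at B3LYP-D3(BJ)/def2-SVP in the gas phase for the 2-furyl member.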